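Note to self, the groups at the reacting atoms come straight off the drawing of `FC(F)(F)[C:6]#[N+:3][O-:4].C[C:5](C(F)(F)F)=[O:2]>>C[C@:5]1(C(F)(F)F)[O:4][N:3]=[C:6](C(F)(F)F)[O:2]1`: C6 bears a trifluoromethyl group, and C5 bears a trifluoromethyl group and a methyl group.

As drawn, from left to right, this step is a 1,3-dipolar cycloaddition of a nitrile oxide to a carbonyl group.

On the left stand two molecules. `FC(F)(F)[C:6]#[N+:3][O-:4]` is the nitrile oxide, a chain of C6, N3 and O4, with a formal plus charge on N3 and a formal minus charge on O4. `C[C:5](C(F)(F)F)=[O:2]` is the ketone, with C5 double-bonded to O2. On the right stands one molecule with no formal charges, `C[C@:5]1(C(F)(F)F)[O:4][N:3]=[C:6](C(F)(F)F)[O:2]1`, a ring of five atoms in the sequence C5, O4, N3, C6, O2. Two bonds are new on the product side: C6-O2 and O4-C5. No pair of bonded atoms comes apart as drawn. C6-N3 is triple on the left and double on the right. O2-C5 drops to a single bond. In the product, C5 carries four different groups, namely O2, O4, the methyl group and the trifluoromethyl group, and it is drawn as a stereocentre with one defined configuration. C6 ends up bonded to O2, N3 and its trifluoromethyl group.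

By reaction energy is meant the difference between the separate, relaxed molecules of the two sides; the energies are electronic, in the gas phase; the geometries come from B3LYP-D3(BJ)/def2-SVP and stay the same at both levels. At B3LYP-D3(BJ)/def2-SVP this step's reaction energy is -36.5 kcal/mol; at ωB97M-V/def2-TZVP it is -44.1 kcal/mol: the reaction energy shifts by -7.6 kcal/mol. Over 73 counted steps of this class, the shift has its median at -7.9 kcal/mol; -9.0 kcal/mol to -6.8 kcal/mol holds eight of ten; this step is among those counted and lies inside that span. On a further step of the class, the reaction energy at ωB97M-V/def2-TZVP is estimated as the one at B3LYP-D3(BJ)/def2-SVP less 7.9 kcal/mol, with a margin of 1.1 kcal/mol, that span's farthest reach from its median; that margin is on the change of level alone. This step by the rule: -36.5 kcal/mol less 7.9 kcal/mol comes to -44.4 kcal/mol, where ωB97M-V/def2-TZVP gives -44.1 kcal/mol, a gap of 0.3 kcal/mol, inside the margin.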